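I look at the drawing before anything else: `CO[C:4]1=[CH:2][C:8](=O)[C@@H:7]1C1OCCO1>>CO/[C:4]([CH:2]=[C:8]=O)=[CH:7]\C1OCCO1`. C4 carries the methoxy group. C7 carries the dioxolane ring and one hydrogen. C8 is the carbonyl carbon. C2 bears one hydrogen and lies between C4 and C8. The reactant has a four-membered ring.

The step drawn here, read from left to right, is an electrocyclic ring opening of a cyclobutenone to a vinylketene.

So C8-C7 breaks. C8-C2 rises to a double bond. C4-C7 rises to a double bond. C2-C4 drops to a single bond.

What should the two groups do? The forecaster reasoned that the methoxy group on C4 would stabilise the reactant more than the product. That should raise both the barrier and the reaction energy. The forecaster expected the dioxolane ring on C7 to lower the barrier somewhat. Opening the four-membered ring should release energy, and the new ketene unit should cost energy. The forecaster concluded that the barrier would be raised overall and that the reaction would end mildly uphill.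

Now I need the height of the climb. What follows is electronic energy at ωB97M-V/def2-TZVP on geometries from B3LYP-D3(BJ)/def2-SVP in the gas phase wherever nothing else is named, with each barrier counted from the reactant at its lowest located minimum. I commit to the plain number: the calculation gives a 27.6 kcal/mol barrier in electronic energy above the reactant at its lowest located minimum at ωB97M-V/def2-TZVP//B3LYP-D3(BJ)/def2-SVP in the gas phase. On the height, the blind forecast of 30.0 kcal/mol for the barrier in electronic energy above the reactant at its lowest located minimum at ωB97M-V/def2-TZVP//B3LYP-D3(BJ)/def2-SVP in the gas phase lies 2.4 kcal/mol over the calculated value.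

Next I walk through the kinds of energy, one rung at a time. The first rung is a 25.7 kcal/mol barrier in electronic energy with zero-point energy above the reactant at its lowest located minimum at ωB97M-V/def2-TZVP//B3LYP-D3(BJ)/def2-SVP in the gas phase. Next comes a 25.8 kcal/mol barrier in enthalpy above the reactant at its lowest located minimum at ωB97M-V/def2-TZVP//B3LYP-D3(BJ)/def2-SVP in the gas phase.

The free energy of activation is the gap in free energy between the saddle point and the reactant, the quantity on which a rate depends.

I write down a 25.2 kcal/mol barrier in free energy (harmonic, 1 atm) above the reactant at its lowest located minimum at ωB97M-V/def2-TZVP//B3LYP-D3(BJ)/def2-SVP in the gas phase. Beside it stands a 25.2 kcal/mol barrier in free energy (harmonic, 1 M) above the reactant at its lowest located minimum at ωB97M-V/def2-TZVP//B3LYP-D3(BJ)/def2-SVP in the gas phase. The next rung holds a 25.5 kcal/mol barrier in free energy (low modes after Grimme, 1 atm) above the reactant at its lowest located minimum at ωB97M-V/def2-TZVP//B3LYP-D3(BJ)/def2-SVP in the gas phase. The ladder stops at a 25.5 kcal/mol barrier in free energy (low modes after Grimme, 1 M) above the reactant at its lowest located minimum at ωB97M-V/def2-TZVP//B3LYP-D3(BJ)/def2-SVP in the gas phase.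

Now I keep the structures and change the method. Keeping the structures of the saddle point and of the minima on both sides as B3LYP-D3(BJ)/def2-SVP gave them, the barrier in electronic energy above the reactant at its lowest located minimum in the gas phase is 24.7 kcal/mol at B3LYP-D3(BJ)/def2-SVP, 24.7 kcal/mol at B3LYP-D3(BJ)/6-31G(d), 27.1 kcal/mol at M06-2X/def2-TZVP, 27.9 kcal/mol at PBE0-D3(BJ)/def2-SVP and 27.6 kcal/mol at ωB97M-V/def2-TZVP. One method at a time, in electronic energy in the gas phase, the change from B3LYP-D3(BJ)/def2-SVP to B3LYP-D3(BJ)/6-31G(d)//B3LYP-D3(BJ)/def2-SVP moves the barrier, counted from the reactant at its lowest located minimum, by 0.0 kcal/mol, which counts as about the same. In electronic energy in the gas phase, the change from B3LYP-D3(BJ)/def2-SVP to M06-2X/def2-TZVP//B3LYP-D3(BJ)/def2-SVP raises the barrier, counted from the reactant at its lowest located minimum, by 2.4 kcal/mol. In electronic energy in the gas phase, the change from B3LYP-D3(BJ)/def2-SVP to PBE0-D3(BJ)/def2-SVP//B3LYP-D3(BJ)/def2-SVP raises the barrier, counted from the reactant at its lowest located minimum, by 3.2 kcal/mol.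

One question remains: where does the step lead? It ends with a reaction energy of 9.4 kcal/mol in electronic energy between the minima at the two ends of the path at ωB97M-V/def2-TZVP//B3LYP-D3(BJ)/def2-SVP in the gas phase. I also note a reaction energy of 8.0 kcal/mol in electronic energy between the minima at the two ends of the path at B3LYP-D3(BJ)/def2-SVP in the gas phase. My last number is a reaction energy of 7.8 kcal/mol in electronic energy between the separate, relaxed molecules of the two sides at ωB97M-V/def2-TZVP//B3LYP-D3(BJ)/def2-SVP in the gas phase. The blind forecast of 6.0 kcal/mol for the reaction energy in electronic energy between the separate, relaxed molecules of the two sides at ωB97M-V/def2-TZVP//B3LYP-D3(BJ)/def2-SVP in the gas phase lies 1.8 kcal/mol under the calculated value and counts as a hit.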